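What has to happen to the bonds in `COB(OC)[C:5]1=[CH:6][C@@H:10]2[CH:1]=[C:7](C)[C@H:9]1[O:3][C:4]2=O>>COB(OC)[c:5]1[cH:9][c:7](C)[cH:1][cH:10][cH:6]1.O=[C:4]=[O:3]`, and what barrier stands in the way?

Two bonds have to break, C10-C4 and C9-O3, and no bond forms between atoms that are unlinked in the reactant. As drawn, from left to right, this step is a retro-Diels-Alder loss of carbon dioxide from the bicyclic adduct of a 2-pyrone and an alkyne.

Take the reactant part by part from its structure. It holds a six-membered carbon ring of C5, C6, C10, C1, C7 and C9. The opposite ring atoms C9 and C10 are the bridgeheads, spanned by a bridge of O3 and C4. That bridge is a cyclic ester link: O3 is bound to C9, while C4 is bound to C10 and carries a carbonyl oxygen. The carbon ring has two drawn double bonds, C6-C5 on one side of the bridgeheads and C1-C7 on the other. C5 carries a boron atom with two methoxy groups, and C7 carries a methyl group. C6 and C1 each bear one hydrogen, and so do C9 and C10.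

The two breaking bonds are the ones that tie the bridge to the carbon ring: C10-C4 is the link from C10 to the carbonyl carbon, and C9-O3 is the link from C9 to the ester oxygen. The other changes are changes of bond order. C10-C1, C10-C6, C7-C9 and C9-C5 each gain double-bond character. C1-C7 and C6-C5, drawn double in the reactant, become bonds of the benzene ring. O3-C4 rises to a double bond.

What is new on the product side is that benzene ring, with the boron group on C5, the methyl group on C7 and C9 standing between them, and a free molecule of carbon dioxide, made of C4, O3 and the former carbonyl oxygen.

Both barriers count from the reactant at its lowest located minimum, at B3LYP-D3(BJ)/def2-SVP, with geometries and harmonic frequencies of that level, as an ideal gas at 298.15 K and 1 atm; in this class one molecule passes through the saddle point. The Gibbs free energy of activation is the electronic barrier plus the changes in zero-point energy and thermal enthalpy, plus the entropy term, which is minus the temperature times the change in entropy. This reaction's barrier: 15.9 kcal/mol in electronic energy, 14.1 kcal/mol in free energy; the correction is -1.8 kcal/mol. The entropy term alone comes to -0.2 kcal/mol: a single molecule keeps its translation and nearly all its rotation on the way to the saddle point. 163 reactions counted for the class: a median correction of -1.9 kcal/mol, four in five between -2.2 kcal/mol and -1.5 kcal/mol; here it lies inside that range. For a further reaction of the class: its electronic barrier less 1.9 kcal/mol, margin 0.4 kcal/mol: enough in at least four of five counted reactions. 15.9 kcal/mol less 1.9 kcal/mol leaves 14.0 kcal/mol; computed: 14.1 kcal/mol; the gap, 0.1 kcal/mol, lies inside the margin.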